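First thought on seeing this pair, before any number: `COC(=O)c1ccc([S@:2]([CH2:5][CH:8]=[CH2:6])=[O:4])cc1>>COC(=O)c1ccc([S:2][O:4][CH2:6][CH:8]=[CH2:5])cc1`. The forecaster thought of six electrons cycling around a closed ring of atoms, with nothing charged at either end.

The step drawn here, read from left to right, is a [2,3]-sigmatropic rearrangement of an allylic sulfoxide or selenoxide (the Mislow-Evans type).

Read off the drawing, S2 carries the aryl ring, O4 and the allyl chain through C5. The chain runs C5, C8, C6, with its double bond between C8 and C6 on the left side. On the right side S2 is tied to O4, O4 is tied to C6, and the double bond lies between C8 and C5. So C6-O4 forms and C5-S2 breaks. C6-C8 drops to a single bond, C8-C5 rises to a double bond, and S2-O4 drops to a single bond. The reacting atoms S2, C5, C8, C6 and O4 make up a ring of five atoms at the transition state. The aryl ring bears a methyl ester para to sulfur, and that group stands outside the reacting atoms.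

The forecaster argued that the ester group would act on sulfur from a distance. It reasoned that this would weaken the sulfur-oxygen double-bond character (a mistake, since an electron-withdrawing group if anything strengthens it) and make the oxygen less nucleophilic, and that the two effects would roughly cancel. The forecaster thought that the unsubstituted allyl chain would offer no extra stabilisation at C5 or C6. The barrier should then sit close to that of the aryl allyl sulfoxide without the ester.

For the geometry, C5-S2 was thought to stretch clearly past its starting length. C6-O4 should close to a typical partial carbon-oxygen distance for a pericyclic ring. The forecaster expected the sulfenate side to cost some energy, which should push the saddle point toward the product. It also expected the cyclic electron shift to keep the geometry balanced. The forecaster concluded that both bonds would be about equally far along at a central saddle point.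

Now the calculation, beginning with the bond that breaks. Here the path opens with C5-S2 measuring 1.90 Å at the reactant end of the path. Next along the path comes C5-S2 measuring 2.48 Å at the transition state. The forecast of 2.35 Å for C5-S2 was 0.13 Å too short, which counts as a hit.

On to the new bond, where the saddle point has C6-O4 measuring 2.13 Å. The forecast of 2.05 Å for C6-O4 was 0.08 Å too short, which counts as a hit. Its final value is C6-O4 measuring 1.44 Å at the product end of the path.

Next, the electrons. The charges are IAO charges and the bond orders are of Wiberg's kind, in the IAO basis, at B3LYP-D3(BJ)/def2-SVP. The two reacting bonds show a C6-O4 bond order of 0.33 at the transition state and a C5-S2 bond order of 0.33. The remaining bonds of the reacting atoms carry a C8-C5 bond order of 1.47, a C6-C8 bond order of 1.49 and an S2-O4 bond order of 1.18. Sulfur carries 1.03 e on S2 at the reactant end of the path and 0.71 e on S2 at the transition state. For oxygen the pair is -0.86 e on O4 at the reactant end of the path and -0.70 e on O4 at the transition state.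

How far has each bond come? C6-O4 stands at 33% of its change in bond order, and C5-S2 stands at 58% of its change in bond order. That gap is wider than the forecaster expected in guessing that both bonds would be about equally far along. On average the two forming and breaking bonds stand at 46% of their change in bond order, with a synchronicity of 0.73 at the transition state. The blind forecast that the transition state would be central holds: the saddle point is central. The path runs in one stage, and C5-S2 is further along than C6-O4 at the transition state.

That leaves the height of the climb. The level is ωB97M-V/def2-TZVP//B3LYP-D3(BJ)/def2-SVP in the gas phase and the energies are given in electronic energy, unless something else is named; a barrier is counted from the minimum at the reactant end of the path. Keeping the structures of the saddle point and of the minima on both sides as B3LYP-D3(BJ)/def2-SVP gave them, the barrier in electronic energy above the minimum at the reactant end of the path in the gas phase is 10.9 kcal/mol at B3LYP-D3(BJ)/def2-SVP, 12.9 kcal/mol at B3LYP/6-31G(d), 18.3 kcal/mol at M06-2X/6-311+G(d,p), 22.3 kcal/mol at M06-2X/def2-TZVP and 23.2 kcal/mol at ωB97M-V/def2-TZVP. The blind forecast of 22.0 kcal/mol for the barrier in electronic energy above the minimum at the reactant end of the path at ωB97M-V/def2-TZVP//B3LYP-D3(BJ)/def2-SVP in the gas phase was 1.2 kcal/mol too low, which counts as a hit.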